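Student: Given `n1c(C(N)=O)c[c:1]([Cl:6])c2c1n([C@H]1CCCNC1)c(c2Cl)C#C[C@@H]1OCCC1.[n-:4]1cccn1>>c1c(C(=O)N)nc2n(c(C#C[C@@H]3OCCC3)c(Cl)c2[c:1]1-[n:4]1cccn1)[C@H]1CCCNC1.[Cl-:6]`, what has to change at C1, and how high is the barrier?

Tutor: Two bonds are involved: C1-N4 forms and C1-Cl6 breaks. The change drawn is an attack of an anionic nucleophile on an aromatic carbon that carries a halogen.

Start by reading the substrate around C1. This carbon belongs to the six-membered ring that contains the ring nitrogen. One of its neighbours bears a hydrogen, and the other is a fusion carbon shared with the five-membered ring. The amide group stands on the ring carbon next to that hydrogen-bearing neighbour. The five-membered ring carries a second chlorine, which has no label and remains in place in the product. The alkyne and the two saturated rings are also unchanged by this step. In the pyrazolide, N4 carries the formal negative charge, and its ring neighbour is the second nitrogen.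

Now for the geometry. How close is N4 to C1 at the saddle point, and how long is the bond to Cl6 there? The computation returns C1-Cl6 measuring 1.73 Å at the path's start, and the saddle point shows 2.00 Å for C1-N4 and 1.76 Å for C1-Cl6 at the saddle. For the new bond in the product, the computed structure has C1-N4 measuring 1.41 Å at the product end.

One more tool helps here: bond orders (Wiberg) and charges are from GFN2-xTB. How far has each bond changed at the saddle point? The computation finds a bond order of 0.38 for C1-N4 in the transition structure and a bond order of 0.93 for C1-Cl6.

Which partner gives electrons? The pyrazolide has given up charge at the saddle point, and the substrate has taken up charge at the saddle point.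

That leaves your question about the height, along with where the step finishes. The scale is gas-phase electronic energy, from the two partners' complex, except where stated. OrbMol v2 (a neural network potential) provided both geometries and energies. For this step the computation shows a 23.2 kcal/mol barrier. Its energy balance is a -19.9 kcal/mol reaction energy between the two end minima, the products lying together as one complex. The path began from a single starting conformer. The potential mimics ωB97M-V/def2-TZVPD. The energy of the saddle point was lowered by three tenths of a kcal/mol, a shift fitted to DFT on similar steps.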